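First sight of the structures: `CN(C)C(=O)c1cc[c:1](-[c:5]2[n:9][o:8][c:4](=O)[o:7]2)o1>>CN(C)C(=O)c1cc[c:1]([N:9]=[C:5]=[O:7])o1.O=[C:4]=[O:8]`. The forecaster thought of a ring that would fall apart and give up a very stable small molecule.

Let me read the drawing myself. On the left stands a furan ring. It carries the dimethylamide group and a second ring. The second ring has five members. I walk round it: C5, N9, O8, C4, O7, and back to C5. C4 also carries a carbonyl oxygen. C1 of the furan is bonded to C5. On the right, C1 is bonded to N9. C5 stands between N9 and O7. C4 and O8 have gone off as carbon dioxide. That settles the bookkeeping. C1-N9 forms. C1-C5, N9-O8 and C4-O7 break. As drawn, from left to right, this step is a loss of carbon dioxide from a dioxazolone to an isocyanate (the Lossen type).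

I follow the forecaster now. The forecaster judged the furan an electron-rich migrating group. It reasoned that the migrating carbon would feed electron density to the nitrogen as N9-O8 lengthened. The forecaster thought the dimethylamide group would temper that donation, but it still judged the furan a good migrating group. The forecaster expected a barrier below that of a plain alkyl-substituted dioxazolone. It reasoned that N9-O8 would have to be largely broken before the migration developed. The forecaster guessed one figure for the free energy barrier from those thoughts. The forecaster expected N9-O8 to be stretched but unbroken at the transition state. It expected C1-C5 to lag with only a modest stretch. The forecaster reasoned that the leaving fragment would be far along while the migration would have barely begun. The forecaster concluded that the transition state would be central.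

Time for numbers. I want the energies settled before the geometry. Here the level is ωB97M-V/def2-TZVP//B3LYP-D3(BJ)/def2-SVP in the gas phase, energies are told in free energy (low modes after Grimme, 1 M) and a barrier is measured from the reactant at its lowest located minimum, save where something else is named. I take the balance of the step to begin with: the calculation has a reaction energy of -52.9 kcal/mol between the separate, relaxed molecules of the two sides, in free energy (low modes after Grimme, 1 M) at ωB97M-V/def2-TZVP//B3LYP-D3(BJ)/def2-SVP in the gas phase.

Now the climb. Level after level on the same structures (the saddle point and the minima on both sides, from B3LYP-D3(BJ)/def2-SVP), the barrier in free energy (low modes after Grimme, 1 M) above the reactant at its lowest located minimum in the gas phase reads 36.9 kcal/mol at B3LYP-D3(BJ)/def2-SVP, 32.9 kcal/mol at B3LYP-D3(BJ)/def2-TZVP, 44.0 kcal/mol at PBE0-D3(BJ)/def2-SVP, 41.1 kcal/mol at ωB97X-D/def2-TZVP and 40.1 kcal/mol at ωB97M-V/def2-TZVP. The blind forecast of 33.0 kcal/mol for the barrier in free energy (low modes after Grimme, 1 M) above the reactant at its lowest located minimum at ωB97M-V/def2-TZVP//B3LYP-D3(BJ)/def2-SVP in the gas phase turned out 7.1 kcal/mol too low.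

On to the geometry. I begin with the nitrogen-oxygen bond. The optimised reactant holds N9-O8 at 1.41 Å at the reactant end of the path, and the saddle point holds N9-O8 at 1.93 Å at the transition state. The forecast of 1.95 Å for N9-O8 turned out 0.02 Å too long, which counts as a hit.

The migrating bond is my second stop. The calculation starts it with C1-C5 at 1.44 Å at the reactant end of the path and arrives at C1-C5 at 1.49 Å at the transition state. The forecast of 1.62 Å for C1-C5 turned out 0.13 Å too long, which counts as a hit.

Two bonds remain. The ring carbon-oxygen bond shows C4-O7 at 1.39 Å at the reactant end of the path and C4-O7 at 2.03 Å at the transition state. The new bond stands at C1-N9 at 2.09 Å and ends with C1-N9 at 1.36 Å at the product end of the path.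

Is this one saddle point on one path? I find a single imaginary frequency of 449i cm-1, and the path runs in one stage. Which bonds carry that motion? N9-O8 makes up 42% of the stretching of the four forming and breaking bonds in the imaginary mode, and C4-O7 makes up 35% of the stretching of the four forming and breaking bonds in the imaginary mode. C1-N9 makes up 22% of the stretching of the four forming and breaking bonds in the imaginary mode, and C1-C5 makes up 0% of the stretching of the four forming and breaking bonds in the imaginary mode.

Now the electrons. The charges are IAO charges and the bond orders are of Wiberg's kind, in the IAO basis, at B3LYP-D3(BJ)/def2-SVP. The bond order of C1-C5 at the transition state, 0.89, is larger than that of N9-O8, 0.36, and the bond order of N9-O8 at the transition state, 0.36, is larger than that of C4-O7, 0.25. Two of the ring bonds that stay are C5-O7 and O8-C4. I find C5-O7 with a bond order of 1.46 at the transition state and O8-C4 with a bond order of 1.63.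

The ring oxygens carry charge as well. I note -0.29 e on O7 at the reactant end of the path and -0.45 e on O7 at the transition state. For the other ring oxygen I note -0.21 e on O8 at the reactant end of the path and -0.31 e on O8 at the transition state.

One question is left. How far has each bond come? C1-N9 has covered 17% of the way to its product bond order, and C1-C5 has covered 18% of the way to its product bond order. N9-O8 has covered 64% of the way to its product bond order, and C4-O7 has covered 74% of the way to its product bond order. The four forming and breaking bonds have made 43% of their change in bond order on average. The blind forecast that the transition state would be central holds: the saddle point is central.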